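`O=C(O)[C@@H]1[C@H](N1[C:6](=O)[CH:7]1[CH2:3][CH2:1][N:4]([CH2:2][CH2:5]1)C(=O)[C@H](CC(C)C)NC(=O)OC(C)(C)C)C(=O)O`

We start at the board with a piperidine ring and an aziridine ring, joined through a carbonyl: C7 of the piperidine carries C6, and C6 is an amide carbonyl bonded to the aziridine nitrogen. Each aziridine carbon carries a carboxylic acid. At the other end of the piperidine, N4 carries the acyl group of a leucine residue, whose amine nitrogen is capped by a tert-butyl carbamate. We draw it out in full: `O=C(O)[C@@H]1[C@H](N1[C:6](=O)[CH:7]1[CH2:3][CH2:1][N:4]([CH2:2][CH2:5]1)C(=O)[C@H](CC(C)C)NC(=O)OC(C)(C)C)C(=O)O`

We trace the moving part, C2-C5-C7-C3-C1-N4, around the piperidine ring, and N4 and C2 are bonded to complete the loop. The motion is a piperidine ring moving out of its chair. A chair stands at the start and a twist-boat at the end. OrbMol v2 (a neural network potential) provided both energies and geometries. The chair is the one in which C6 on C7 is equatorial.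

The forecaster, seeing only the drawing, reasoned that the acyl group on N4 held that nitrogen nearly flat, which already removed part of the torsional and angle strain met on the way out of the chair, and judged the barrier a little under the cyclohexane value. The forecaster took the amide to stay conjugated throughout, with C1 and C2 keeping the carbonyl plane roughly intact, and placed the twisting around C7 and its neighbours C3 and C5. C6 on C7 was thought able to stay roughly pseudo-equatorial in the twist-boat, adding little strain while it turned a little to avoid flagpole contacts. The leucine side chain and the aziridine diacid, at opposite ends of the ring, were left to follow passively. The acid groups were judged to keep their local contacts with nearby carbonyls in both forms, and a folded twist-boat was allowed a little extra attraction between the ends, which pulled the end energy down slightly. On that reasoning the forecaster committed to a figure for the barrier and a figure for the twist-boat above the chair.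

Now we turn to the calculated energies. The measure is gas-phase electronic energy, from the first minimum. Along the path from the chair we write a barrier of 7.7 kcal/mol. The barrier is that of one starting conformer. Beside it we set the forecast's figure. The guess for the barrier, 9.5 kcal/mol, came out 1.8 kcal/mol too high. We move on to the end of the path. The second minimum sits 3.0 kcal/mol above the first. The guess for the end minus the start, 4.5 kcal/mol, was 1.5 kcal/mol too high. The path also carries a barrier of 4.7 kcal/mol for the way back.

A note on provenance goes in the margin of the board. The potential aims to copy ωB97M-V in def2-TZVPD.

Now we look at the ring itself, keeping an eye on the atoms the forecast singled out. How far does the ring pucker along the path? In the chair the ring's puckering amplitude is 0.57 Å, at the saddle point 0.61 Å, in the twist-boat 0.77 Å. And what does N4 do? At the transition state the total of the bond angles around N4 comes to 360°; it is about 360° in the chair and about 360° in the twist-boat. We draw a box around this one path. Other ways out of this chair, and the other chair, were not computed.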